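The forecaster had the two drawn structures, the list of bonds that change, and the method to be used. It had no number from the calculation. The reactant is `N/C=C(/N)C(=O)CO`, and with labels `N/[CH:8]=[C:3](/N)[C:5](=O)[CH2:6]O`. The product is `N[CH:8]([C:3](N)=[C:5]=O)[CH2:6]O`. In the reactant the hydroxymethyl carbon C6 is bonded to the carbonyl carbon C5. In the product C6 is bonded to C8. Between the two drawings C6-C8 forms and C6-C5 breaks. C5-C3 rises to a double bond, and C3-C8 drops to a single bond. C3 is bonded to both C5 and C8, so the reacting atoms C6, C5, C3 and C8 make a ring of four.

The forecaster reasoned that trading a conjugated ketone for a ketene is unfavourable. It expected the product to lie above the reactant, and it inferred that the transition state would be late. The forecaster judged the shift of a saturated carbon over a three-carbon frame to be intrinsically difficult. It thought that the overlap at the bridging carbon would be poor, and it thought that the hydroxymethyl group would have no orbital to help. The forecaster thought the two amino groups would ease the shift somewhat by taking up charge that builds at the saddle point. Even with that help it expected a hard climb. For the geometry, the forecaster reasoned that bridging over C3 should keep both partial bonds long. It expected C6-C5 to be stretched beyond a normal single bond, and it expected C6-C8 to be somewhat longer still.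

Now the geometry that the calculation gives for the four-membered ring. The saddle point shows lengths of 2.23 Å for C6-C8 and 2.13 Å for C6-C5 at the transition state. A word on what the next quantities mean: the charges are IAO charges and the bond orders are of Wiberg's kind, in the IAO basis, at B3LYP-D3(BJ)/def2-SVP on the data set's geometries. By that count the calculation gives C6-C8 with a bond order of 0.35 at the transition state and C6-C5 with a bond order of 0.36. The two bonds of the frame come out as C5-C3 with a bond order of 1.51 and C3-C8 with a bond order of 1.07. On how far each partial bond has come: C6-C8 has made 35% of its change in bond order, and C6-C5 has made 63% of its change in bond order. For the pair, on average the two forming and breaking bonds stand at 49% of their change in bond order. The migrating carbon carries a charge of -0.18 e on C6, and its old partner carries a charge of 0.31 e on C5.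

The next question is how high the saddle point stands. For the energies, the level is B3LYP-D3/TZVP in the gas phase and the energies are given in electronic energy, unless something else is named; a barrier is counted from the reactant as the data set optimised it on its own. The energies are the RGD1 data set's own, at B3LYP-D3/TZVP; the set assigned the saddle point to this reaction with a trained classifier and reports no path followed from it at a DFT level; bond orders and charges are ours, at B3LYP-D3(BJ)/def2-SVP on the data set's geometries. The calculation gives a barrier of 73.7 kcal/mol in electronic energy at B3LYP-D3/TZVP in the gas phase (above the reactant as the data set optimised it on its own). For the balance of the two sides it gives a reaction energy of 24.9 kcal/mol in electronic energy at B3LYP-D3/TZVP in the gas phase (between the molecules of the two sides, each as the data set optimised it on its own). The way back has a reverse barrier of 48.8 kcal/mol in electronic energy at B3LYP-D3/TZVP in the gas phase (above the product as the data set optimised it on its own).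

The verdicts come item by item. On the height of the climb: the blind forecast of 50.0 kcal/mol for the barrier in electronic energy at B3LYP-D3/TZVP in the gas phase (above the reactant as the data set optimised it on its own) came out 23.7 kcal/mol too low. On the look of the saddle point: the blind forecast that the transition state would be late does not hold: the saddle point is central. On the new bond: the blind forecast of 2.20 Å for C6-C8 at the transition state came out 0.03 Å too short, which counts as a hit. On the old bond: the forecast of 2.10 Å for C6-C5 came out 0.03 Å too short, which counts as a hit.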